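The reaction as drawn is `C[C:7](=O)[O:9][CH:1](O)O>>C[CH:7]=O.O[C:1](O)=[O:9]`. The bonds that change in this step: a carbon-hydrogen bond forms, a carbon-hydrogen bond breaks, a carbon-oxygen bond breaks and a carbon-oxygen single bond becomes a double bond; the members of its class, steps that start from one molecule, drawn from two public data sets and recomputed here, share this pattern. In the steps of one class the same bonds change and the same ones share an atom; the members have at most 9 non-hydrogen atoms.

C7-H1 has to be made, H1-C1 and C7-O9 have to be broken, and C1-O9 rises to a double bond. The starting molecule, `C[C:7](=O)[O:9][CH:1](O)O`, is an ester of acetic acid. C7 is its carbonyl carbon: it carries a methyl group, a doubly bonded oxygen and the ester oxygen O9. O9 links C7 to C1, the carbon on the alcohol side of the ester. Three oxygens sit on C1: O9 and two hydroxyl groups; its fourth bond goes to the hydrogen H1. O9 is the one atom between C1 and C7, so H1 has to go from one carbon to another carbon two bonds away. One molecule goes in and two come out. At the saddle point C7, O9, C1 and H1 form a ring of four atoms. The products are acetaldehyde, `C[CH:7]=O`, in which C7 now bears the former H1 in place of O9, and carbonic acid, `[O:9]=[C:1](O)O`, in which C1 now bears O9 as a carbonyl oxygen beside its two hydroxyl groups.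

Counted from the minimum at the reactant end of the path: electronic energies, gas phase, geometries from B3LYP-D3(BJ)/def2-SVP throughout. This step's barrier is 64.1 kcal/mol at M06-2X/def2-TZVP and 62.2 kcal/mol at ωB97M-V/def2-TZVP: it moves by -1.9 kcal/mol. Of its class 64 steps are computed alike: for them that move has a median of -2.3 kcal/mol, and eight of ten lie between -2.9 kcal/mol and -1.5 kcal/mol: this step lies inside that span. The rule to carry over to a next step of this class computed alike: barrier at M06-2X/def2-TZVP plus the class's median gives the barrier at ωB97M-V/def2-TZVP, within 0.8 kcal/mol for eight of ten or more of the steps counted. This step itself: 64.1 kcal/mol at M06-2X/def2-TZVP against 62.2 kcal/mol at ωB97M-V/def2-TZVP, 1.9 kcal/mol apart; with the median added 61.8 kcal/mol, 0.4 kcal/mol apart: within the allowance. This step is one of the 64 steps counted.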